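The bonds to be made in `N#CC[C:3]#[N+:2][S-:6].FC(F)(F)/[N:7]=[CH:8]/c1ccccc1>>N#CC[C:3]1=[N:2][S:6][C@H:8](c2ccccc2)[N:7]1C(F)(F)F` are C3-N7 and S6-C8. No bond is drawn as breaking outright: C3-N2 is triple on the left and double on the right, and N7-C8 drops to a single bond. As drawn, from left to right, this step is a 1,3-dipolar cycloaddition of a nitrile sulfide to an imine. Partner A is `N#CC[C:3]#[N+:2][S-:6]`, which bears N2, C3 and S6, and partner B is `FC(F)(F)/[N:7]=[CH:8]/c1ccccc1`, which bears N7 and C8.

Partner A offers its two ends, C3 and S6, to N7 and C8 of partner B. C3 bears a methylene group that carries a cyano group. N2 has a formal positive charge and S6 a formal negative one. N7 bears the trifluoromethyl group, and C8 bears a phenyl ring and one hydrogen. The product contains a five-membered ring. How long are the two new bonds at the saddle point between these structures?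

The optimised saddle point, with a single imaginary frequency of 305i cm-1, has 2.06 Å for C3-N7 and 2.73 Å for S6-C8 at the transition state. The path ends with C3-N7 measuring 1.41 Å at the product end of the path and S6-C8 measuring 1.88 Å.

Bond orders are Wiberg bond orders in the IAO basis and charges are IAO charges, at B3LYP-D3(BJ)/def2-SVP. How far has each new bond come, and has one of them gone further than the other? The saddle point has C3-N7 with a bond order of 0.32 at the transition state and S6-C8 with a bond order of 0.27. The same point has C3-N2 with a bond order of 2.19 and N7-C8 with a bond order of 1.51. C3-N7 stands at 30% of its change in bond order, and S6-C8 stands at 28% of its change in bond order. C3-N7 and S6-C8 are about equally far along at the transition state, with a synchronicity of 0.96 at the transition state. This is an early transition state.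

And the motion across the saddle point itself: which forming bond does it stretch? Of the stretching of the two forming bonds in the imaginary mode, C3-N7 makes up 83%.

Which partner gives electrons to the other? The frontier orbitals offer two pairings, and the gap from the HOMO of partner A to the LUMO of partner B at B3LYP-D3(BJ)/def2-SVP, 4.1 eV, is smaller than the gap from the HOMO of partner B to the LUMO of partner A at B3LYP-D3(BJ)/def2-SVP, 6.3 eV. In the calculation, partner A has given up 0.03 e of charge at the transition state, and partner B has taken up 0.03 e of charge at the transition state.

What does it cost to bend each partner into shape? Unless something else is named, an energy here is an electronic energy at ωB97M-V/def2-TZVP on geometries from B3LYP-D3(BJ)/def2-SVP in the gas phase, and a barrier is counted from the separated molecules. For the bending, the electronic distortion energy of partner B at B3LYP-D3(BJ)/def2-SVP in the gas phase, 4.5 kcal/mol, is smaller than that of partner A, 15.2 kcal/mol. Against that cost stands an electronic interaction energy of -24.6 kcal/mol between the two distorted partners at the transition state at B3LYP-D3(BJ)/def2-SVP in the gas phase.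

How high is the barrier? The calculation gives a barrier of 0.5 kcal/mol in electronic energy above the separated molecules at ωB97M-V/def2-TZVP//B3LYP-D3(BJ)/def2-SVP in the gas phase. The second count of the climb is a barrier of 11.7 kcal/mol in electronic energy above the complex of the two partners at ωB97M-V/def2-TZVP//B3LYP-D3(BJ)/def2-SVP in the gas phase.

Where does the step end? It closes with a reaction energy of -46.6 kcal/mol in electronic energy between the separate, relaxed molecules of the two sides at ωB97M-V/def2-TZVP//B3LYP-D3(BJ)/def2-SVP in the gas phase.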